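Which bonds change in the step `O=c1o[cH:7][cH:9][cH:3][cH:1]1.N#Cc1ccc([CH:5]=[CH2:4])cc1>>N#Cc1ccc([C@@H:5]2[C@@H:7]3OC(=O)[C@@H:1]([CH:3]=[CH:9]3)[CH2:4]2)cc1`, and where does its barrier stand among the steps of its class? On the pyrone ring, C7 carries the ring oxygen and one hydrogen, and C1 carries the ring carbonyl carbon and one hydrogen. C9 and C3 lie between them, each with one hydrogen. On the alkene, C5 carries one hydrogen and the para-cyanophenyl group, and C4 is a methylene end with two hydrogens. As drawn, from left to right, this step is a Diels-Alder reaction of a 2-pyrone with an alkene.

Two carbon-carbon bonds form between the two molecules. C1-C4 forms, joining the carbon next to the carbonyl carbon to the methylene end. C7-C5 forms, joining the carbon that bears the ring oxygen to the carbon that bears the para-cyanophenyl group. Within the pyrone ring, C1-C3 drops to a single bond, C9-C7 drops to a single bond, and C3-C9 rises to a double bond. In the alkene, C4-C5 drops to a single bond. No bond breaks in this step: the ring oxygen stays bonded to C7 and to the carbonyl carbon, and the para-cyanophenyl group keeps all its bonds.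

The product is bridged: C1 and C7 are its bridgeheads, joined by three bridges of two atoms each, namely C3 and C9 with their double bond, C4 and C5, and the carbonyl carbon with the ring oxygen. A new carbocycle runs through C1, C3, C9, C7, C5 and C4. C5 now bears C7 beside the para-cyanophenyl group, and C4 is a methylene group between C1 and C5.

Both barriers are electronic energies in the gas phase, counted from the separated molecules, on geometries from B3LYP-D3(BJ)/def2-SVP. From B3LYP-D3(BJ)/def2-SVP to ωB97M-V/def2-TZVP this step's barrier goes from 14.8 kcal/mol to 19.2 kcal/mol: by +4.4 kcal/mol. Among the 31 steps of its class computed alike the median move is +4.8 kcal/mol; between +3.9 kcal/mol and +6.6 kcal/mol lie eight of ten: this step lies inside that span. The barrier at B3LYP-D3(BJ)/def2-SVP with the class's median added came within 1.8 kcal/mol of the barrier at ωB97M-V/def2-TZVP in eight of ten or more of these steps: allow for as much on a next step of the class. For this step the sum is 19.6 kcal/mol and the barrier at ωB97M-V/def2-TZVP 19.2 kcal/mol: 0.4 kcal/mol apart, within the allowance.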